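`C1CC([NH2+:8][BH3-:4])C1.C[N:9]=[CH2:3]`

Which of H8-N9, H4-C3, H8-N8 and B4-H4 are made and which are broken in `C1CC([NH2+:8][BH3-:4])C1.C[N:9]=[CH2:3]>>C1CC([NH:8][BH2:4])C1.C[NH:9][CH3:3]`?

The step drawn here, read from left to right, is a transfer of two hydrogens from an amine borane to an imine.

H8-N8 breaks and H8-N9 forms, which carries H8 from N8 to N9. B4-H4 breaks and H4-C3 forms, which carries H4 from B4 to C3.

What sits at the reacting atoms? N8 bears a formal positive charge, a cyclobutane ring, B4, H8 and one further hydrogen. B4 bears a formal negative charge and three hydrogens, H4 among them. In the imine, N9 bears a methyl group and is doubly bonded to C3, a methylene end.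

What is new in the products? N8 now bears one hydrogen, B4 bears two, and both formal charges are gone. C3-N9 drops to a single bond, with three hydrogens on C3 and the former H8 on N9, giving dimethylamine.

Electronic energies in the gas phase, barriers from the separated molecules; both levels on geometries from B3LYP-D3(BJ)/def2-SVP.

Between B3LYP-D3(BJ)/def2-SVP and ωB97M-V/def2-TZVP this step's barrier moves by +8.6 kcal/mol: from 5.1 kcal/mol to 13.7 kcal/mol. The median move among 122 steps of its class computed alike is +7.8 kcal/mol; eight of ten are found in the span from +6.9 kcal/mol to +8.8 kcal/mol: this step lies inside that span. For a next step of this class computed alike, add the class's median to its barrier at B3LYP-D3(BJ)/def2-SVP and allow 1.0 kcal/mol either way for the barrier at ωB97M-V/def2-TZVP: of the steps counted, eight of ten or more bear that out. This step's own barriers, 5.1 kcal/mol at B3LYP-D3(BJ)/def2-SVP and 13.7 kcal/mol at ωB97M-V/def2-TZVP, differ by 8.6 kcal/mol; the sum with the median is 12.9 kcal/mol, 0.8 kcal/mol the distance left: within the allowance. This step is itself among the 122 steps counted.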